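In `C[S@@:8](=[O:5])[CH2:2][CH2:6]c1ccccc1F>>C[S:8][OH:5].Fc1ccccc1[CH:6]=[CH2:2]`, which atoms carry the change when H6-O5 is made and H6-C6 and C2-S8 are broken, and where does the barrier of this step stand among steps of its class? As drawn, from left to right, this step is a sulfoxide syn elimination. The reactant `C[S@@:8](=[O:5])[CH2:2][CH2:6]c1ccccc1F` is a single neutral molecule. Its sulfur, S8, bears three groups as drawn: a methyl group, the oxygen O5 through a double bond, and the methylene carbon C2. The drawing gives S8 a defined configuration. C2 is bonded to C6, the second carbon of a two-carbon chain. C6 carries two hydrogens, of which H6 is the labelled one, and a benzene ring. On that ring the fluorine stands on the carbon next to the one that bears C6, and neither the ring nor its fluorine has a bond among those that change. Read along the connections, the reacting atoms make the chain O5, S8, C2, C6, H6, with O5 at one end and H6 at the other. The new bond H6-O5 joins the two ends of this chain. H6-C6 breaks on one carbon of the central pair, C2-S8 breaks on the other, and C6-C2 rises to a double bond in the same step. One molecule gives two. In `[CH2:2]=[CH:6]c1ccccc1F` the new feature is the double bond: C6 now bears one hydrogen and the fluorinated ring, and C2 bears two hydrogens. In `C[S:8][OH:5]` the new feature is the oxygen-hydrogen bond: O5 bears the former H6, and S8 bears the methyl group and O5 through single bonds, with no configuration drawn. The geometries come from B3LYP-D3(BJ)/def2-SVP; the barriers, electronic energies in the gas phase, count from the reactant at its lowest located minimum. At B3LYP/def2-SVP this step's barrier is 22.3 kcal/mol, at B3LYP-D3(BJ)/def2-SVP 24.5 kcal/mol: a move by +2.2 kcal/mol. The class's own record, 48 steps computed alike: a median move of +0.7 kcal/mol, eight of ten from -0.3 kcal/mol to +1.4 kcal/mol: this step lies over the upper end of that span. The barrier at B3LYP/def2-SVP with the class's median added came within 1.0 kcal/mol of the barrier at B3LYP-D3(BJ)/def2-SVP in eight of ten or more of these steps: allow for as much on a next step of the class. For this step the sum is 23.0 kcal/mol and the barrier at B3LYP-D3(BJ)/def2-SVP 24.5 kcal/mol: 1.5 kcal/mol apart, outside the allowance; with nothing added the two barriers lie 2.2 kcal/mol apart; this step is one of the 48 steps counted. This step's barrier is better taken from ωB97M-V/def2-TZVP, which on the same geometries gives 35.1 kcal/mol.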